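`COC(=O)[C:4]([C:6](F)=[CH2:5])=[N+:3]=[N-:9]`

The bond to be made is C5-N9, and no drawn bond breaks outright in `COC(=O)[C:4]([C:6](F)=[CH2:5])=[N+:3]=[N-:9]>>COC(=O)[C:4]1=[C:6](F)[CH2:5][N:9]=[N:3]1`. C5-C6 drops to a single bond, as does C4-N3. C6-C4 rises to a double bond. N3-N9 is drawn as a double bond on both sides of the arrow.

Now the atoms themselves. In the reactant, C4 carries the ester group and is bound to N3 of the diazo unit, with N9 at the far end of that unit. N3 bears a formal positive charge and N9 a formal negative one. C4 is also bound to C6, which carries the fluorine and is joined to the methylene end C5. Read along the chain, the atoms run C5, C6, C4, N3, N9, so a ring closes between the two ends of this chain. The drawn product holds a five-membered ring. Its members, in order, are C4, C6, C5, N9 and N3, and the ester group and the fluorine stay on C4 and C6. The product carries no formal charges.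

As drawn, from left to right, this step is a 1,5-electrocyclisation of a vinyldiazo compound to a 3H-pyrazole.

Two conventions serve for all that comes. The bond orders are of Wiberg's kind, in the IAO basis. Barriers are counted from the minimum at the reactant end of the path; unless something else is named they are given in electronic energy, in the gas phase, at B3LYP-D3(BJ)/def2-SVP. The atoms to look at along the path are C5 and N9: at 25% of the stretch of the path in which the bonds change the electronic energy at B3LYP-D3(BJ)/def2-SVP in the gas phase is 24.7 kcal/mol above the minimum at the reactant end of the path, with C5-N9 at 2.37 Å (bond order 0.21).

Where does the transition state lie? The transition state lies at 47% of the stretch of the path in which the bonds change.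

How high does the path reach at that saddle point? The climb comes out as a barrier of 29.4 kcal/mol in electronic energy above the minimum at the reactant end of the path at B3LYP-D3(BJ)/def2-SVP in the gas phase. Beside it stands a barrier of 31.4 kcal/mol in electronic energy above the minimum at the reactant end of the path at ωB97M-V/def2-TZVP//B3LYP-D3(BJ)/def2-SVP in the gas phase.

How far has the bond change come at the saddle point? Judged by how far the bond change has come at the transition state, 44% (under 40% early, over 60% late), the transition state is central; the per cent of the stretch says where it lies on the way, which is another measure.

At what point of the stretch does C5-N9 pass the middle of its change? C5-N9 reaches half of its change at 52% of the stretch of the path in which the bonds change. Along the path the bonds change in one stage.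

The bond to read next is again C5-N9, now with the ring of C4, C6, C5, N9 and N3 in view: at 98% of the stretch of the path in which the bonds change the electronic energy at B3LYP-D3(BJ)/def2-SVP in the gas phase is 6.7 kcal/mol above the minimum at the reactant end of the path, with C5-N9 at 1.59 Å (bond order 0.96).

The point at 98% of that stretch is not the path's end: its energy stands 5.5 kcal/mol above the minimum at the product end of the path. The step as a whole carries a reaction energy of 1.2 kcal/mol in electronic energy between the minima at the two ends of the path at B3LYP-D3(BJ)/def2-SVP in the gas phase. For steps of this kind the more reliable ωB97M-V/def2-TZVP puts the reaction energy about 7 kcal/mol lower than B3LYP-D3(BJ)/def2-SVP does, which would make it about -6 kcal/mol for this step. In electronic energy the path therefore ends below its start, not above. A path's ends need not be the lowest conformers: between the lowest located minima of the two sides, ωB97M-V/def2-TZVP gives an electronic reaction energy of -1.7 kcal/mol.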